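How high is the barrier in front of the single new carbon-carbon bond in this step? Before any number, the structures have to be read, and the reaction as drawn is `O1[C@@H]2[C@H](C(=C([C@H](CCCOC(=O)C)C)[C@H]([C@@H]2[C:2](=[CH2:3])C1=O)OC(=O)C)CBr)Br.C1CC[CH:1]CC1>>C(CC[C@H](C)C1=C(CBr)[C@@H]([C@@H]2[C@@H]([C:2]([CH2:3][CH:1]3CCCCC3)C(O2)=O)[C@@H]1OC(C)=O)Br)OC(=O)C`. In kind, the step is an addition of a carbon radical to the unsubstituted end of an alkene that bears a carbonyl group.

What does the drawing itself settle? On the left, C3 is a methylene carbon joined to C2 by a double bond. C2 belongs to a five-membered ring with one ring oxygen, and its ring neighbours are the carbonyl carbon and a carbon bearing one hydrogen. C1 is the radical carbon of the six-membered ring of the cyclohexyl radical, and it bears one hydrogen too. On the right, C3-C1 forms, C3-C2 drops to a single bond, and C2 is drawn as a carbon radical. The two carbon-bromine bonds and the two acetoxy groups stand unchanged on both sides.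

The drawing gives no distance and no energy, and both have to come from the calculation. How close are C3 and C1 at the saddle point, and how much has the double bond stretched there? The optimised saddle point has C3-C1 at 2.40 Å at the transition state, beside C3-C2 measuring 1.34 Å at the transition state. What are these lengths to be set against? For the new bond, the comparison is a C3-C1 distance of 1.54 Å at the end of the path. For the old one, the calculation places a C3-C2 distance of 1.32 Å at the start of the path, beside C3-C2 at 1.47 Å in the path's last minimum.

That leaves the energies, and what stands behind them has to be known as well. A neural network potential named OrbMol v2 provided both energies and geometries. For each energy that comes next, the zero is the complex of the two partners, in gas-phase electronic energy. So how high is the climb? The calculation yields a 4.9 kcal/mol barrier. And what separates the two sides of the step? The answer is a reaction energy of -28.5 kcal/mol from one end of the path to the other. The start is one located arrangement of the partners, in one conformer, which need not be the lowest. The potential aims to copy ωB97M-V in def2-TZVPD.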